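The methoxy member: `CO[C:10]1=[C:2](Cl)[C:8](=[O:4])[C:5](=[O:9])[O:1]1>>CO[C:10]([C:2](Cl)=[C:8]=[O:4])=[O:1].[C-:5]#[O+:9]`. The 4-fluorophenyl member: `Fc1ccc([C:10]2=[C:2](Cl)[C:8](=[O:4])[C:5](=[O:9])[O:1]2)cc1>>[O+:9]#[C-:5].Fc1ccc([C:10](=[O:1])[C:2](Cl)=[C:8]=[O:4])cc1`. Taken from left to right as drawn, each of the two reactions is a loss of carbon monoxide from a furan-2,3-dione to an alpha-oxoketene.

Both members share one left-hand skeleton: a single molecule, a five-membered ring with one ring oxygen, two neighbouring carbonyl groups and a chlorine on the ring. The ring atoms in order are O1, C10, C2, C8 and C5, closing back onto O1. O4 is the carbonyl oxygen on C8, O9 the one on C5, the chlorine stands on C2, and C2-C10 is drawn double. The right-hand side of each member has two molecules: carbon monoxide, made of C5 and O9, and an open chain holding O4, C8, C2, C10 and O1. Two bonds break, O1-C5 and C5-C8, and that takes C5 out of the ring with O9 still on it. The right-hand side has no new bond between atoms that were apart on the left. Drawn bond orders differ, though: O1-C10 rises to a double bond, C8-C2 rises to a double bond, C2-C10 drops to a single bond, and C5-O9, double on the left, is triple on the right. The one changed group is the substituent on C10: the methoxy member has a methoxy group there, bound through its oxygen, and the 4-fluorophenyl member has a 4-fluorophenyl group, bound through a ring carbon. In both members it stands directly on C10, on the left and on the right, and C10 is an atom whose bonds change.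

The four reaction energies are electronic energies, computed at B3LYP-D3(BJ)/def2-SVP; one definition serves both members: right-hand side less left-hand side, taken between the separate, relaxed molecules of the two sides; reaction energies are ranked with their signs, the more negative being the lower, and not ranked at 1.0 kcal/mol or less apart; structures are not part of the comparison: reactants and products are the gas-phase ones in both media. The methoxy member has a reaction energy of 12.9 kcal/mol in the gas phase, the 4-fluorophenyl member one of 29.0 kcal/mol: the methoxy member is lower in reaction energy by 16.1 kcal/mol. In a conductor-like polarizable continuum model of toluene the methoxy member shows a reaction energy of 14.7 kcal/mol, the 4-fluorophenyl member one of 30.2 kcal/mol, so that the methoxy member lies 15.5 kcal/mol lower. The difference, the 4-fluorophenyl member's reaction energy less the methoxy member's, is what a formal exchange would cost or give: the 4-fluorophenyl member's reaction forwards together with the methoxy member's backwards. As the medium changes, the methoxy member's reaction energy shifts by +1.8 kcal/mol, the 4-fluorophenyl member's by +1.2 kcal/mol; the difference was +16.1 kcal/mol and becomes +15.5 kcal/mol: a change of 0.6 kcal/mol. For this class the count runs over 387 pairs, which draw on 281 reactions: the median sizes are 1.0 kcal/mol for the shift of a reaction energy and 0.2 kcal/mol for the change of a difference; in eight pairs out of ten the change stays at 0.5 kcal/mol or less; for the 227 pairs that can be ranked in the gas phase, the ranking in the conductor-like model of toluene is the same in 221, reversed in none and too close to call in 6; the pairs counted for the class include this pair. For a pair of the class that was not counted, the difference in the gas phase serves as the estimate in the conductor-like model of toluene, to within 0.5 kcal/mol eight times out of ten; of the 227 ranked pairs the ranking survives in 221; for a single reaction energy the median shift is 1.0 kcal/mol: at least twice a difference's 0.2 kcal/mol; what is measured is the change of medium, not the error of the continuum model. For this pair the rule is off by 0.6 kcal/mol, a miss outside the 0.5 kcal/mol that covers eight pairs in ten; the ranking is the same both times: the methoxy member lies lower in the gas phase and in the conductor-like model of toluene.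

How often such an estimate holds was counted on some computed cases of the class; for further cases it may hold less often.

With the geometries unchanged, a better level, ωB97M-V/def2-TZVP, gives gas-phase reaction energies of +6.2 kcal/mol for the methoxy member and +20.5 kcal/mol for the 4-fluorophenyl member.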